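Looking at `O=C(C(F)(F)F)[C:1](/[CH:6]=[CH:9]/COC[CH:2]=[CH2:7])=[CH2:3]>>O=C(C(F)(F)F)[C:1]1=[CH:6][C@H:9]2COC[C@H:2]2[CH2:7][CH2:3]1`, which bonds have to be made, which are lost, and what can I carry from this step to a further one like it?

The step drawn here, read from left to right, is an intramolecular Diels-Alder reaction.

Two bonds have to be made: C9-C2 and C3-C7. No pair of bonded atoms comes apart; what is lost on the way to the product is double-bond character. C1-C3 drops to a single bond, C9-C6 drops to a single bond, and C2-C7 drops to a single bond, while C6-C1 rises to a double bond.

The reactant is one open chain. Its diene runs C3, C1, C6, C9: C3 is a methylene end doubly bonded to C1, and C6 and C9 each carry one hydrogen, with a trans double bond between them. C1 bears the trifluoroacetyl group, a ketone carbonyl with a trifluoromethyl group attached. C9 carries the tether: a methylene, the ether oxygen and a further methylene, which ends at C2. C2 carries one hydrogen and is doubly bonded to C7, a methylene end; that pair is the dienophile.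

The product has two rings. The six-membered carbocycle runs C1, C6, C9, C2, C7, C3, and its one double bond stands between C1 and C6. The five-membered ring holds the three tether atoms plus C9 and C2, and it shares the C9-C2 bond with the carbocycle. C9 and C2 are stereocentres, each with one hydrogen. At the saddle point, the ring fusion is cis.

Reaction energies are differences between the reactant and the product, each at its lowest located minimum; electronic energies in the gas phase are used throughout; one set of geometries, optimised at B3LYP-D3(BJ)/def2-SVP, serves both levels.

The reaction energy of this step is -43.0 kcal/mol at M06-2X/def2-TZVP, -45.8 kcal/mol at ωB97M-V/def2-TZVP; the shift is -2.8 kcal/mol.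

For this class (360 counted steps), the shift has its median at -3.2 kcal/mol; -4.0 kcal/mol to -2.5 kcal/mol holds eight of ten; this step, one of those counted, lies inside that span.

For a further step in this class, the estimate of the reaction energy at ωB97M-V/def2-TZVP is the value at M06-2X/def2-TZVP less 3.2 kcal/mol, give or take 0.8 kcal/mol (how far that span reaches from its median); that margin is on the change of level alone.

On this step: -43.0 kcal/mol less 3.2 kcal/mol gives -46.2 kcal/mol, against -45.8 kcal/mol at ωB97M-V/def2-TZVP; the difference, 0.4 kcal/mol, is inside the margin.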